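`C=C[C:2]#[N+:4][O-:9].FC(F)(F)Oc1ccc([C:7]#[N:8])cc1`

C2 of the nitrile oxide `C=C[C:2]#[N+:4][O-:9]` carries a vinyl group and is triply bonded to N4, which bears a formal positive charge; O9, bound to N4 alone, bears a formal negative charge. In `[N:8]#[C:7]c1ccc(OC(F)(F)F)cc1`, the cyano group has C7 triply bonded to N8, and C7 is joined to a benzene ring that bears a trifluoromethoxy group para to it; N8, at the end of the group, carries no substituent. The reaction as drawn is `C=C[C:2]#[N+:4][O-:9].FC(F)(F)Oc1ccc([C:7]#[N:8])cc1>>C=C[c:2]1[n:4][o:9][c:7](-c2ccc(OC(F)(F)F)cc2)[n:8]1`. As drawn, from left to right, this step is a 1,3-dipolar cycloaddition of a nitrile oxide to a cyano group. Two bonds form. C2-N8 joins the carbon bearing the vinyl group to the nitrogen of the cyano group, and O9-C7 joins the oxygen of the nitrile oxide to the cyano carbon. These new bonds close a five-membered ring whose atoms in sequence are C2, N4, O9, C7 and N8. C2-N4 and N8-C7, each a triple bond in the reactants, are double bonds in a Kekulé drawing of the product. N4 and O9 carry no formal charge in the product. At the saddle point the reacting atoms form a ring of five atoms. The structures are the gas-phase ones throughout, and a solvent model is laid on them in single-point calculations; as its zero a barrier has the separated molecules; every barrier here is an electronic energy at B3LYP-D3(BJ)/def2-SVP. This step has a barrier of 8.3 kcal/mol in the gas phase and one of 10.8 kcal/mol in a conductor-like polarizable continuum model of toluene; the shift with the change of medium is +2.5 kcal/mol. Looking at all 66 counted steps of this class, the median of the shifts is +2.0 kcal/mol, and +1.4 kcal/mol to +2.7 kcal/mol is the span of eight in ten; this step belongs to those counted and lies within that span. When a further step of the class is taken up, to get the barrier in the conductor-like model of toluene, add 2.0 kcal/mol to the one in the gas phase, plus or minus 0.7 kcal/mol (so far does the span reach from its median); the margin speaks of the shift alone and leaves open whether the continuum model is right. For the step at hand, 8.3 kcal/mol plus 2.0 kcal/mol gives 10.3 kcal/mol; computed in the conductor-like model of toluene, the barrier is 10.8 kcal/mol, and that leaves 0.5 kcal/mol, inside the margin; had nothing been added, 2.5 kcal/mol would lie between the two.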